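The reaction as drawn is `[CH:4](/C(=O)NCC(C)C)=[CH:7]\C1CCc2ccccc2C=1.[CH:5]1=[CH:8]C[CH:3]=[CH:1]1.C1CCC(CC1)NC(=S)Nc1cc(C(F)(F)F)cc(C(F)(F)F)c1>>c12ccccc2C=C(CC1)[C@H:7]1[C@@H:3]2C[C@@H:8]([CH:5]=[CH:1]2)[C@@H:4]1C(NCC(C)C)=O.FC(c1cc(C(F)(F)F)cc(NC(NC2CCCCC2)=S)c1)(F)F`. On the left stand the substrate, the cyclopentadiene and the aryl cyclohexyl thiourea. On the right stand the bridged bicyclic product and the same thiourea. In the substrate, a double bond joins C4 and C7; C4 carries the amide carbonyl group and C7 carries the ring alkene. The cyclopentadiene ring holds the double bonds C3-C1 and C5-C8, joined through C1-C5. Two bonds form, C7-C3 and C4-C8. C4-C7, C3-C1 and C5-C8 each drop to a single bond, and C1-C5 rises to a double bond. The drawing shows a Diels-Alder reaction of an unsaturated carbonyl compound with a thiourea beside it.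

The forecaster was given the structures, the changing bonds, the method and what was asked, and no number. The forecaster reasoned that the thiourea should bind the amide carbonyl oxygen through its two nitrogen-hydrogen groups. It reasoned that an amide would be a weak acceptor, so the double bond should be only mildly activated even with the thiourea bound. The forecaster expected the group on C7 to lose part of its conjugation at the transition state, and that loss should raise the barrier. The forecaster judged cyclopentadiene a highly reactive diene, and it thought the bound thiourea would help. The forecaster judged the barrier from the balance of these effects.

For the geometry, the forecaster reasoned that polarisation by the amide would make C7 the electrophilic end, so the C7-C3 bond should be the shorter one at the transition state. It thought the substituent on C7 could stabilise radical or cationic character there, which would favour some bond formation at C4. It also judged the thiourea activation to be moderate. The forecaster therefore expected unequal lengths for the two forming bonds, with C4-C8 the longer.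

Both geometries and energies stem from a neural network potential named OrbMol v2. The potential imitates ωB97M-V/def2-TZVPD. A small network trained on related steps at the potential's target DFT level corrected both geometries and energies. Gas-phase electronic energy is meant, counted from the minimum at the start of the path; at the start of the path the molecules lie together as one complex. For this addition the calculation returns a barrier of 18.5 kcal/mol. The blind forecast of 18.0 kcal/mol for the barrier lies 0.5 kcal/mol under the calculated value. The overall step carries an energy of reaction of -25.0 kcal/mol between the path's two minima, the products staying together as one complex. Only one starting arrangement and conformer of the partners was followed.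

Now the bonds themselves. Wiberg bond orders were computed with GFN2-xTB. The saddle point has C7-C3 with a bond order of 0.32 at the transition state and C4-C8 with a bond order of 0.31. The alkene of the substrate carries C4-C7 with a bond order of 1.42. The carbons of the diene ring show C3-C1 with a bond order of 1.45, C1-C5 with a bond order of 1.41 and C5-C8 with a bond order of 1.46.

Bond lengths complete the picture. The product structure shows C7-C3 of length 1.57 Å in the path's last minimum and a C4-C8 distance of 1.56 Å at the product end of the path. The computed saddle point shows C7-C3 of length 2.17 Å. The forecast of 2.16 Å for C7-C3 is 0.01 Å shorter than the calculated value. The other new bond appears with C4-C8 of length 2.22 Å at the saddle. The guess of 2.36 Å for C4-C8 is 0.14 Å longer than the calculated value. The drawing leaves out a hydrogen bond from a hydrogen on nitrogen of the aryl cyclohexyl thiourea to a carbonyl oxygen, present at all three points. Not drawn is a hydrogen bond at the start and at the end, from another hydrogen on nitrogen of the aryl cyclohexyl thiourea to a carbonyl oxygen. The carbonyl group on the alkene lies away from the diene (exo), and the other approach is not told here.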